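Which bonds have to be made and broken in `[CH:9]#[N+:7][O-:6].CCN(C)[C:3]#[N:1]>>CCN(C)[c:3]1[o:6][n:7][cH:9][n:1]1`? Two bonds form, C9-N1 and O6-C3, and no bond is drawn as breaking.

As drawn, from left to right, this step is a 1,3-dipolar cycloaddition of a nitrile oxide to a cyano group.

What are the two molecules? One is the parent nitrile oxide, a chain of C9, N7 and O6. C9 carries one hydrogen and is triple-bonded to N7; N7 bears the formal positive charge, and O6, singly bonded to N7, the formal negative one. The other is a cyanamide: C3 is triple-bonded to N1 and singly bonded to an amine nitrogen that carries a methyl and an ethyl group.

What does the product look like? It is a five-membered oxadiazole ring, in the order C3, O6, N7, C9, N1, with no formal charges. Written with localised bonds, C9-N7 and N1-C3 are double bonds where each was triple. The amine nitrogen sits on C3, between O6 and N1, and the hydrogen on C9, between N7 and N1.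

The geometries are those optimised in the gas phase, and a solvent model enters by single-point energies on them; barriers are heights above the separated molecules; the level is B3LYP-D3(BJ)/def2-SVP throughout, and the kind of energy is electronic.

For this step a barrier of 9.5 kcal/mol in the gas phase stands beside one of 12.2 kcal/mol in a conductor-like polarizable continuum model of toluene: the change of medium shifts the barrier by +2.7 kcal/mol.

Taking the 66 counted steps of the class together, a median shift of +2.0 kcal/mol is found, and a span of +1.4 kcal/mol to +2.7 kcal/mol for eight of ten; this step is one of the counted; it lies at the upper edge of that span.

Turning to a further step of this class, to get the barrier in the conductor-like model of toluene, add 2.0 kcal/mol to the one in the gas phase; the margin on that is 0.7 kcal/mol (so far does the span reach from its median); such a margin leaves the continuum model's own error aside.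

With this step's own numbers the rule reads 9.5 kcal/mol plus 2.0 kcal/mol, or 11.5 kcal/mol; the barrier computed in the conductor-like model of toluene is 12.2 kcal/mol; the two lie 0.7 kcal/mol apart, inside the margin; the barrier in the gas phase, left as it is, lies 2.7 kcal/mol from the value computed in the conductor-like model of toluene.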